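How high is the barrier of the step `c1c(c(O)c(O)c([c:1]1)OC[CH:6]=[CH2:8])/C=C/c1[nH]c(=O)c2ccccc2n1>>c12ccccc1nc([nH]c2=O)/C=C/c1c(O)c(O)c2OC[CH:6][CH2:8][c:1]2c1`? In the reactant the unpaired electron sits on C1, a carbon of the benzene ring. The adjacent ring carbon bears the oxygen of the allyl group, whose alkene carbons are C6 and C8, with C8 at the terminus. Beyond that oxygen-bearing carbon stand two hydroxyl groups, and the ring also carries a vinylene link to a quinazolinone. Read left to right, the step is a six-membered ring closure by an aryl radical onto an allyl group. Comparing the two drawn structures, C8-C1 forms and C8-C6 becomes single. In the product the unpaired electron sits on C6. Two questions on geometry come before any energy. How close are C8 and C1 at the transition state? And how much has the alkene bond stretched there? For the alkene, the calculation finds C8-C6 of length 1.32 Å at the reactant end of the path. The saddle point shows C8-C1 at 2.31 Å at the saddle, alongside C8-C6 at 1.34 Å in the transition structure. The closed ring then has C8-C1 of length 1.51 Å at the path's end, together with C8-C6 at 1.48 Å at the end of the path. That leaves the energies of the step. Here, energies are gas-phase free energy (1 atm, 298 K, Grimme's treatment of low modes), counted from the minimum on the reactant side. The origin of both energies and geometries is OrbMol v2 (a neural network potential). The ring closure carries a barrier of 8.0 kcal/mol. For the overall balance of the step, the calculation returns a -37.9 kcal/mol reaction energy, between the minima at either end. The barrier rests on a single starting conformer. The potential stands in for ωB97M-V/def2-TZVPD.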